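`CC(=O)[CH:2]=[N+:7]=[N-:9].C[C:6](C1OCCO1)=[CH2:5]`

The bonds C2-C6 and N9-C5 have to be made, and I begin from the drawing: `CC(=O)[CH:2]=[N+:7]=[N-:9].C[C:6](C1OCCO1)=[CH2:5]>>CC(=O)[C@@H:2]1[N:7]=[N:9][CH2:5][C@@:6]1(C)C1OCCO1`. C2 carries the carbonyl group and is drawn double to N7. N7 carries the plus charge and N9 the minus charge. C6 carries a methyl group and the ring with two oxygens. C5 is the methylene end of the alkene. C2-C6 forms. N9-C5 forms. C2-N7 drops to a single bond. C6-C5 drops to a single bond. N7-N9 is drawn double on both sides. The product holds a new five-membered ring of C2, N7, N9, C5 and C6, and the formal charges are gone.

As drawn, from left to right, this step is a 1,3-dipolar cycloaddition of a diazo compound to an alkene.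

That settles the change in the drawing. Now my questions. How high is the barrier? Counted from what? How far does the number move when I change the method on the same geometries? What does a continuum medium do to it? Where does the step end?

I fix my convention now: the level is ωB97M-V/def2-TZVP//B3LYP-D3(BJ)/def2-SVP in the gas phase, the energies are given in electronic energy and a barrier is counted from the separated molecules, unless something else is named. The calculation gives an 18.6 kcal/mol barrier in electronic energy above the separated molecules at ωB97M-V/def2-TZVP//B3LYP-D3(BJ)/def2-SVP in the gas phase.

Now I change the zero. The two molecules can also sit together as a complex at the reactant end of the path. From that starting point I have a 25.0 kcal/mol barrier in electronic energy above the complex of the two partners at ωB97M-V/def2-TZVP//B3LYP-D3(BJ)/def2-SVP in the gas phase.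

Next I ask how far apart the two zeros lie. Counted from the complex of the two partners the barrier in electronic energy at B3LYP-D3(BJ)/def2-SVP in the gas phase is 8.8 kcal/mol higher than counted from the separated molecules. One caution: in a basis of this size each partner borrows the other's basis functions once the two are close, which lowers the complex and the transition state by a few kcal/mol against the separated molecules (basis-set superposition).

Now I hold the geometries fixed and swap the method. On the geometries optimised at B3LYP-D3(BJ)/def2-SVP, the saddle point's and those of the minima on both sides, the barrier in electronic energy above the separated molecules in the gas phase comes to 13.9 kcal/mol at B3LYP-D3(BJ)/def2-SVP, 22.1 kcal/mol at B3LYP/6-31G(d), 20.6 kcal/mol at M06-2X/def2-TZVP and 18.6 kcal/mol at ωB97M-V/def2-TZVP. I take the shifts one at a time. With B3LYP-D3(BJ)/def2-SVP as the reference, B3LYP/6-31G(d)//B3LYP-D3(BJ)/def2-SVP gives a barrier, counted from the separated molecules, that is 8.2 kcal/mol higher, in electronic energy in the gas phase. Then the next method. With B3LYP-D3(BJ)/def2-SVP as the reference, M06-2X/def2-TZVP//B3LYP-D3(BJ)/def2-SVP gives a barrier, counted from the separated molecules, that is 6.7 kcal/mol higher, in electronic energy in the gas phase.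

Last, I put a continuum around the system. I begin with one medium under two models: the barrier, counted from the separated molecules, rises by 2.2 kcal/mol on the way from the gas phase into a conductor-like polarizable continuum model of acetonitrile, at B3LYP-D3(BJ)/def2-SVP, in electronic energy, and the barrier, counted from the separated molecules, rises by 1.6 kcal/mol on the way from the gas phase into the SMD (solvation model based on density) continuum model of acetonitrile, at B3LYP-D3(BJ)/def2-SVP, in electronic energy. Then I take the other medium, again under two models: the barrier, counted from the separated molecules, rises by 1.2 kcal/mol on the way from the gas phase into a conductor-like polarizable continuum model of toluene, at B3LYP-D3(BJ)/def2-SVP, in electronic energy, and the barrier, counted from the separated molecules, rises by 1.2 kcal/mol on the way from the gas phase into the SMD (solvation model based on density) continuum model of toluene, at B3LYP-D3(BJ)/def2-SVP, in electronic energy.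

Where does the step lead? I note a reaction energy of -19.5 kcal/mol in electronic energy between the minima at the two ends of the path at B3LYP-D3(BJ)/def2-SVP in the gas phase. I also note a reaction energy of -27.5 kcal/mol in electronic energy between the minima at the two ends of the path at ωB97M-V/def2-TZVP//B3LYP-D3(BJ)/def2-SVP in the gas phase.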